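What happens at the silicon of this silyl ether, and how high is the barrier of that step?

Start with the groups around the reacting atoms in the reaction as drawn: `C[C:7](=[O:2])/[CH:6]=[CH:3]\[O:4][SiH2:1]c1ccccn1>>C/[C:7]([O:2][SiH2:1]c1ccccn1)=[CH:6]/[CH:3]=[O:4]`. As drawn, from left to right, this step is a 1,5-shift of a silyl group between the two oxygens of a silyl enol ether of a 1,3-dicarbonyl compound.

In the reactant, Si1 carries two hydrogens, the oxygen O4 and a pyridine ring, which is joined to silicon through the ring carbon next to the ring nitrogen. O4 links Si1 to C3. C3 bears one hydrogen and stands in a double bond to C6. C6 also bears one hydrogen and is joined by a single bond to C7. C7 bears a methyl group and stands in a double bond to O2: this end of the chain is a ketone. O2 has no other bond. As drawn, C7 and O4 lie on the same side of the C6-C3 double bond.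

Now compare the two sides of the reaction. At silicon, one bond forms and one breaks: O2-Si1 forms, and O4-Si1 breaks. Si1 keeps its two hydrogens and its pyridine ring. The chain between the two oxygens takes on a new pattern of single and double bonds, in which four bonds change order and none of them breaks. C7-C6 rises to a double bond, and C3-O4 rises to a double bond. O2-C7 drops to a single bond, and C6-C3 drops to a single bond. The methyl group on C7 and the hydrogens on C6 and C3 stay on their carbons.

What is new in the product, `C/[C:7](=[CH:6]/[CH:3]=[O:4])[O:2][SiH2:1]c1ccccn1`, is an aldehyde group at C3 and a silyl enol ether at O2, with O2 and C3 on the same side of the C7-C6 double bond.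

Counted from the reactant at its lowest located minimum; in this class one molecule passes through the saddle point; all at B3LYP-D3(BJ)/def2-SVP, geometries and harmonic frequencies too, as an ideal gas at 298.15 K and 1 atm. Added here are the changes in zero-point energy and thermal enthalpy and the entropy term, which is minus the temperature times the change in entropy. 6.4 kcal/mol in electronic energy, 7.4 kcal/mol in free energy: a correction of +1.0 kcal/mol. One molecule keeps its translation and nearly all its rotation: the entropy term alone comes to +1.7 kcal/mol. 106 reactions of the class are counted: their median correction is +1.2 kcal/mol, and four of five run from +0.4 kcal/mol to +2.2 kcal/mol; here it lies inside that range. A margin of 1.0 kcal/mol around the electronic barrier plus 1.2 kcal/mol took in at least four in five of these reactions: keep it for a further reaction. This reaction's own sum, 7.6 kcal/mol, misses the computed 7.4 kcal/mol by 0.2 kcal/mol: inside the margin.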